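Take the step as drawn, `[C:5]([O:9][C:2](NCc1ccc(cc1)COc1c2[nH]cnc2nc(n1)N)=[O:3])(C)(C)[CH3:8]>>C[C:5](C)=[CH2:8].c12c(OCc3ccc(cc3)CN[C:2]([OH:3])=[O:9])nc(N)nc1nc[nH]2`: O3-H8 has to form, while C5-O9 and C8-H8 have to break. Read left to right, the step is a loss of isobutene from a tert-butyl carbamate. In the drawing, C2-O3 falls to a single bond, O9-C2 turns into a double bond and C5-C8 rises to a double bond.

What sits on these atoms? C5 carries two methyl groups besides C8 and O9. C8 is itself a methyl carbon, and H8 is one of its hydrogens. C2 carries O9, O3 and a nitrogen, and that nitrogen bears a benzyl group whose ring is linked through a methylene and an ether oxygen to a fused pair of rings. H8 is bonded to C8 in the reactant and to O3 in the product, and those two atoms are linked through C5, O9 and C2.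

What has to be known? How long is each of the three bonds at the saddle point? Does H8 sit nearer O3 or nearer C8 there? How far apart are C5 and O9?

Yardsticks come from the optimised structures: a C5-O9 distance of 1.47 Å in the path's first minimum, a C8-H8 distance of 1.09 Å at the path's start and an O3-H8 distance of 0.97 Å at the path's product end. The three bonds in question come out with lengths of 1.39 Å for O3-H8 and 2.20 Å for C5-O9 and 1.26 Å for C8-H8 in the transition structure.

How much bonding does each of them carry there? For that question, GFN2-xTB supplied the bond orders, of Wiberg's kind. The hydrogen's two bonds show O3-H8 with a bond order of 0.29 in the transition structure and C8-H8 with a bond order of 0.54. And the heavy atoms between C8 and O3? Around C2 the structure has C2-O3 with a bond order of 1.34 and O9-C2 with a bond order of 1.44. Around C5 it has C5-O9 with a bond order of 0.20 and C5-C8 with a bond order of 1.36.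

How high is the step, and where does it finish? For the energies, counting starts at the starting minimum, with gas-phase free energy (298 K, 1 atm, Grimme's treatment of low modes). The origin of both energies and geometries is a neural network potential named OrbMol v2. The potential stands in for ωB97M-V in def2-TZVPD. A small network trained on like steps at the potential's target DFT level corrected each electronic energy. The step carries a 35.4 kcal/mol barrier. Beside it stands an energy of reaction of 6.6 kcal/mol from the first minimum to the last, the products lying together as one complex. A single initial conformer underlies the barrier. The thermal terms were taken from the potential without the correction.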